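`C=C[N:4]=[N+:9]=[N-:6].c1coc([C:5]#[CH:8])n1>>C=C[n:4]1[n:9][n:6][c:5](-c2ncco2)[cH:8]1`

`CC[N:4]=[N+:9]=[N-:6].c1coc([C:5]#[CH:8])n1>>CC[n:4]1[n:9][n:6][c:5](-c2ncco2)[cH:8]1`

The two reactions drawn here belong to one class: read from left to right, each is a 1,3-dipolar cycloaddition of an azide to an alkyne.

One change separates the two drawings: the group on N4 is vinyl in the vinyl member and ethyl in the ethyl member. Everything else is identical. Notes on the molecules: each member starts from an organic azide, a chain of N4, N9 and N6 with a formal plus charge on N9 and a formal minus charge on N6. The vinyl group has a carbon-carbon double bond; the ethyl group is saturated. The alkyne partner is the same in both members. Its C8 carries hydrogen, and its C5 carries an oxazole, a five-membered ring with one oxygen and one nitrogen, attached through the ring carbon between those two atoms. In both members, N4-C8 forms and N6-C5 forms. No bond is drawn breaking: N4-N9, N9-N6 and C8-C5 remain as ring bonds. The changed group sits directly on N4, an atom that takes on a new bond, and no bond within the group forms or breaks. Each product is a neutral triazole, a five-membered ring of N4, N9, N6, C5 and C8. There, N4 keeps its vinyl or ethyl group, C5 keeps the oxazole, and C8 keeps its hydrogen.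

No lower barrier is named where the two lie within 1.0 kcal/mol; for either member a barrier is the height above the separated molecules; each structure is the one optimised in the gas phase, with the solvent model added by a single-point calculation; the numbers compared are electronic energies at B3LYP-D3(BJ)/def2-SVP.

In the gas phase, the vinyl member has a barrier of 14.4 kcal/mol and the ethyl member one of 13.2 kcal/mol: the two lie 1.2 kcal/mol apart, and the ethyl member has the lower barrier.

In a conductor-like polarizable continuum model of acetonitrile the barrier is 15.1 kcal/mol for the vinyl member and 13.8 kcal/mol for the ethyl member: the ethyl member has the lower barrier, by 1.3 kcal/mol.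

From the gas phase to the conductor-like model of acetonitrile the vinyl member's barrier moves by +0.7 kcal/mol and the ethyl member's by +0.6 kcal/mol: the gap (the ethyl member's barrier less the vinyl member's) goes from -1.2 kcal/mol to -1.3 kcal/mol and so moves by 0.1 kcal/mol.

For the 510 pairs counted in this class, which 385 reactions make up, a gap moves by 0.3 kcal/mol in the median where a barrier moves by 1.9 kcal/mol (sizes alone), and by 0.9 kcal/mol or less in eight pairs of ten; counted over the 267 pairs whose gap is called in the gas phase: the same order in the conductor-like model of acetonitrile in 222, the other order in none, too close to call in 45; the count takes in this pair too.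

With a further pair of the class in view, carry the gap over from the gas phase to the conductor-like model of acetonitrile unchanged and allow 0.9 kcal/mol, which covers eight cases of ten; against a gap's 0.3 kcal/mol, a barrier's own median move is 1.9 kcal/mol: twice as much or more; these numbers are on the change of medium alone, not on how true the continuum model is.

Worked on this pair: a move of 0.1 kcal/mol, within the allowance of 0.9 kcal/mol; and the order stands: the lower barrier is the ethyl member's in the gas phase and in the conductor-like model of acetonitrile.

How often such an estimate holds was counted on some computed cases of the class; for further cases it may hold less often.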